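`O[c:5]1[c:4](O)[c:8](O)[nH][cH:9]1`

One bond has to be made in this step, C8-C9, and as drawn none is broken. In the reactant `O[c:5]1[c:4](O)[c:8](O)[nH][cH:9]1`, C8 and C9 are the two ring carbons on either side of the ring nitrogen, which carries a hydrogen. C8 bears a hydroxyl group and C9 a hydrogen; C4 and C5, each with a hydroxyl group of its own, complete the five-membered ring. C8 and C9 are both already bonded to the nitrogen, so the new bond C8-C9 closes a three-membered ring of these two carbons and the nitrogen. The same new bond closes a four-membered ring of C8, C4, C5 and C9. The product `O[C:5]1=[C:4](O)[C:8]2(O)N[CH:9]12` is therefore bicyclic, the two rings sharing the bond C8-C9. In the drawn product C8-C4 drops to a single bond, C4-C5 rises to a double bond, and C5-C9 drops to a single bond. At the saddle point the reacting atoms C8 and C9 form a ring of three atoms with the bridging nitrogen.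

The saddle point and the minima on both sides of it were optimised at B3LYP-D3(BJ)/def2-SVP in the gas phase; the other levels are single points on those geometries. How high is the climb from the reactant to the saddle point, and by how much does the number move when the level changes? For the energies, barriers are counted from the minimum at the reactant end of the path; unless something else is named they are given in electronic energy, in the gas phase, at B3LYP-D3(BJ)/def2-SVP. The calculation gives the following: on the geometries optimised at B3LYP-D3(BJ)/def2-SVP, the saddle point's and those of the minima on both sides, the barrier in electronic energy above the minimum at the reactant end of the path in the gas phase comes to 89.7 kcal/mol at B3LYP/def2-SVP, 87.0 kcal/mol at ωB97M-V/def2-TZVP and 90.1 kcal/mol at B3LYP-D3(BJ)/def2-SVP.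

What does the product cost relative to the reactant? With the dispersion term left out, the calculation gives a reaction energy of 68.5 kcal/mol in electronic energy between the minima at the two ends of the path at B3LYP/def2-SVP//B3LYP-D3(BJ)/def2-SVP in the gas phase. The geometry's own level gives a reaction energy of 69.2 kcal/mol in electronic energy between the minima at the two ends of the path at B3LYP-D3(BJ)/def2-SVP in the gas phase. The range-separated functional with the triple-zeta basis set gives a reaction energy of 62.5 kcal/mol in electronic energy between the minima at the two ends of the path at ωB97M-V/def2-TZVP//B3LYP-D3(BJ)/def2-SVP in the gas phase.

The shifts of the barrier remain. As for the dispersion term, at B3LYP-D3(BJ)/def2-SVP, in electronic energy, the D3(BJ) dispersion term moves the barrier, counted from the minimum at the reactant end of the path, by 0.4 kcal/mol, which counts as about the same. As for the change of functional and basis set, going from B3LYP-D3(BJ)/def2-SVP to ωB97M-V/def2-TZVP//B3LYP-D3(BJ)/def2-SVP, in electronic energy in the gas phase, lowers the barrier, counted from the minimum at the reactant end of the path, by 3.1 kcal/mol.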